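Look at the reactant, `[H]/[N:9]=[N+](\C)[N:7]([CH2-:6])[C@@H:4](C)[NH2:2]`, and read off what sits on the reacting atoms. C4 carries a methyl group, the amino nitrogen N2 and the nitrogen N7. N7 also bears the methylene carbon C6, drawn with a negative formal charge, and it is bonded to a nitrogen drawn with a positive formal charge. That cationic nitrogen carries a methyl group and is doubly bonded to N9. The products are `[H]/[N:2]=[CH:4]\C` and `CN([NH2:9])[N:7]=[CH2:6]`.

Which bonds have to change? N9-H2 forms. N7-C4 breaks and H2-N2 breaks. In the drawings C6-N7 rises to a double bond, and C4-N2 rises to a double bond as well, while the double bond between N9 and the cationic nitrogen drops to a single bond. The reacting atoms form a ring of six atoms at the transition state.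

What would you expect from the drawings alone? The forecaster reasoned that a charge-separated reactant giving two neutral molecules should face a low barrier. It reasoned that the lone pair on C6 would push into N7 and expel C4, and that the lone pair on N2 would help. The forecaster concluded that the heavy-atom cleavage should be further along at the saddle point than the loss of the hydrogen from N2. It expected a strongly stretched N7-C4 bond, with H2 lengthened only slightly from N2. The forecaster thought that reaching the ring and cleaving a sigma bond would still cost something.

Bond orders (Wiberg, IAO basis) and IAO charges are ours, at B3LYP-D3(BJ)/def2-SVP on the geometries of the RGD1 data set. The saddle point and the energies are that set's own: electronic energies at B3LYP-D3/TZVP in the gas phase, each side as the set optimised it, each molecule on its own. The set assigned the saddle point to this reaction with a trained classifier, and it reports no path followed from it at a DFT level.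

How long are the three bonds in the ring? The optimised saddle point has N9-H2 at 1.63 Å and N7-C4 at 1.97 Å and H2-N2 at 1.10 Å at the transition state. For the breaking carbon-nitrogen bond, the forecast of 2.00 Å for N7-C4 was 0.03 Å too long, which counts as a hit. The forecast of 1.05 Å for H2-N2 was 0.05 Å too short, which counts as a hit.

How far has each bond come? Here N7-C4 stands at 50% of its change in bond order, while H2-N2 stands at 23% of its change in bond order. On the forming bond: N9-H2 stands at 22% of its change in bond order. Now the two breaking bonds side by side: the blind forecast that N7-C4 would be further along than H2-N2 at the transition state holds: at the transition state, H2-N2 is less advanced than N7-C4. The two bonds that become double in the drawings show a bond order of 1.54 for C6-N7 at the transition state and a bond order of 1.42 for C4-N2. And where does the saddle point stand between the two sides? The transition state is early.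

How high is the climb? The calculation finds a barrier above the reactant that comes to 6.4 kcal/mol. The blind forecast of 10.0 kcal/mol for the barrier was 3.6 kcal/mol too high. Comparing the two sides yields a reaction energy that comes to -31.8 kcal/mol. For the way back you face a reverse barrier of 38.2 kcal/mol above the separate products.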